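Start with the drawing, and watch which groups sit on and next to the reacting atoms: `O=[C:7]1[CH2:9]/[C:6](=C\c2ncco2)[O:2]1>>O=[C:7]=[O:2].C(c1ncco1)=[C:6]=[CH2:9]`. The step drawn here, read from left to right, is a loss of carbon dioxide from a 4-alkylidene beta-lactone to an allene.

What do you have in the reactant? You have a four-membered ring of C7, C9, C6 and O2. C7 is the carbonyl carbon of the lactone, and O2 is its ring oxygen. C9 is a methylene group between C7 and C6. And C6? It is bonded to O2 and C9 and carries an exocyclic carbon-carbon double bond. The other carbon of that double bond bears one hydrogen and an oxazole ring, attached through the carbon between the ring's nitrogen and oxygen.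

Which bonds change? C9-C7 breaks, and O2-C6 breaks. C7-O2 rises to a double bond. C7 leaves as the central carbon of `O=C=O`. What becomes of the remaining carbons? C9-C6 rises to a double bond. In the allene `[CH2:9]=[C:6]=Cc1ncco1`, C6 is the central carbon, with C9 as a methylene end and the oxazole-bearing carbon at the other end.

No structure was relaxed in a solvent model: each such model acts on the gas-phase geometries as they are; a barrier is counted from the reactant at its lowest located minimum; the barriers told here are electronic energies, all at B3LYP-D3(BJ)/def2-SVP. This step's barrier stands at 53.3 kcal/mol in the gas phase and at 50.9 kcal/mol in a conductor-like polarizable continuum model of acetonitrile: a change of -2.4 kcal/mol. Taking the 60 counted steps of the class together, the same change of medium shifts the barrier by -2.1 kcal/mol in the median, and by -3.6 kcal/mol to -0.5 kcal/mol in eight of ten; this step is one of the counted; it lies within that span. When a further step of the class is taken up, to get the barrier in the conductor-like model of acetonitrile, take 2.1 kcal/mol off the one in the gas phase, the margin being 1.6 kcal/mol, the span's greatest distance from the median; the margin is as wide as the shift scatters in the class and says nothing of a model's accuracy; the margin of this class is larger than half of its median shift (1.6 kcal/mol against 2.1 kcal/mol): in eight of ten counted steps the barrier shifts the same way, by -3.6 kcal/mol at one end and -0.5 kcal/mol at the other. On the present step 53.3 kcal/mol less 2.1 kcal/mol comes out at 51.2 kcal/mol, while the conductor-like model of acetonitrile gives 50.9 kcal/mol; the two lie 0.3 kcal/mol apart, inside the margin; without the 2.1 kcal/mol of the rule the gap is 2.4 kcal/mol.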